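What is the barrier of the step `C(O)[C@H]1O[C@@H](n2c([nH]c(=O)c(c2)-c2s[c:5]([CH:1]=[CH2:4])cc2)=O)C[C@@H]1O.[C:6](C)(C)C>>n1(c([nH]c(=O)c(-c2cc[c:5](s2)[CH:1][CH2:4][C:6](C)(C)C)c1)=O)[C@H]1C[C@H](O)[C@H](O1)CO`, and what length does C4-C6 have at the saddle point?

Seeing the structures, the forecaster reasoned that the unpaired electron left on C1 would spread through C5 into the thiophene ring and on into the uracil ring. The forecaster inferred a strongly exothermic step, because a pi bond would be traded for a sigma bond and the new radical should be well stabilised. The tert-butyl radical was thought to be electron-rich and nucleophilic. The vinyl thiophene was thought to offer a low-lying pi system, and the forecaster argued that the electron-poor uracil ring would add some polar stabilisation. The forecaster expected the main cost to come from the three methyl groups of the radical brushing the vinyl hydrogens, along with the pyramidalisation of C6. The forecaster concluded that these costs would make up the intrinsic barrier. The transition state should be early, and the forecaster expected a long forming bond. The three methyl groups should keep that bond from closing much further. For the free energy, the forecaster assumed that the two partners in weak dispersion contact would bear the entropy of association beforehand. The tightening of low-frequency motions should add a further cost, and the partial loss of the dispersion contact should add another. The forecaster concluded that the free energy barrier would lie above the electronic one.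

The change drawn is an addition of a carbon radical to the methylene end of a vinyl arene.

As drawn, C4-C6 forms between the methylene carbon and the central carbon of the tert-butyl radical, and C4-C1 becomes single.

The origin of both energies and geometries is a neural network potential, OrbMol v2.

For what follows, barriers start from the complex of the two partners, as gas-phase free energy (298 K and 1 atm, low modes after Grimme).

The step carries a barrier of 8.2 kcal/mol. Just one starting arrangement and conformer of the partners was followed.

The blind forecast of 7.0 kcal/mol for the barrier turned out 1.2 kcal/mol too low.

The step also has a reaction energy that comes to -26.0 kcal/mol from start to end of the path.

Turning to the geometry, the substrate shows C4-C1 measuring 1.33 Å in the path's first minimum, beside C1-C5 of length 1.46 Å at the start of the path. The new bond appears with a C4-C6 separation of 1.55 Å in the path's last minimum, in the company of C4-C1 measuring 1.49 Å at the path's product end and C1-C5 measuring 1.36 Å at the product end of the path. The two bonds around C1 then show C4-C1 measuring 1.35 Å at the transition state and C1-C5 measuring 1.44 Å at the saddle point. The bond in question has C4-C6 measuring 2.39 Å in the transition structure.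

The guess of 2.35 Å for C4-C6 lay 0.04 Å too short. The potential mimics ωB97M-V in def2-TZVPD.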